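Question: what takes place, bond by bond, in the step `C[O:1][C:5]Cl.COC(OC)[SiH:2](C)C>>COC(OC)[Si:2](C)(C)[C@H:5](Cl)[O:1]C`, and how high is its barrier?

Partner A is `C[O:1][C:5]Cl`, which bears O1 and C5, and partner B is `COC(OC)[SiH:2](C)C`, which bears Si2 and H2. Partner A has the HOMO of partner A at -6.6 eV at B3LYP-D3(BJ)/def2-SVP and the LUMO of partner A at -1.6 eV at B3LYP-D3(BJ)/def2-SVP. Partner B has the HOMO of partner B at -6.9 eV at B3LYP-D3(BJ)/def2-SVP and the LUMO of partner B at 1.3 eV at B3LYP-D3(BJ)/def2-SVP. Which partner gives electrons? Pair each HOMO with the LUMO of the other partner: the gap from the HOMO of partner B to the LUMO of partner A at B3LYP-D3(BJ)/def2-SVP, 5.3 eV, is smaller than the gap from the HOMO of partner A to the LUMO of partner B at B3LYP-D3(BJ)/def2-SVP, 7.9 eV.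

The step drawn here, read from left to right, is an insertion of a singlet carbene into the Si-H bond of a hydrosilane.

Now the drawing. C5 carries the methoxy oxygen O1 and a chlorine atom, and it bears no hydrogen. Si2 carries two methyl groups, H2 and a carbon with two methoxy groups. In the drawn product, C5 is bonded to four atoms: O1, chlorine, Si2 and the former H2. Si2 keeps its two methyl groups and the carbon with the two methoxy groups. So two bonds form, C5-Si2 and C5-H2, and one breaks, Si2-H2. All three changes belong to one drawn step. How long are these three bonds at the saddle point, and what does it cost to bend each partner into shape?

The optimised saddle point has lengths of 2.15 Å for C5-Si2 and 1.77 Å for C5-H2 and 1.59 Å for Si2-H2 at the transition state. For comparison, the ends of the path carry an Si2-H2 distance of 1.49 Å at the reactant end of the path, a C5-Si2 distance of 1.92 Å at the product end of the path and a C5-H2 distance of 1.11 Å.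

By bond order is meant the Wiberg bond order in the IAO basis, by charge the IAO charge, at B3LYP-D3(BJ)/def2-SVP. The same structure has C5-Si2 with a bond order of 0.45 at the transition state, C5-H2 with a bond order of 0.31 and Si2-H2 with a bond order of 0.57. Beside these three stands O1-C5 with a bond order of 1.33. How far has each of the three bonds come? C5-Si2 stands at 55% of its change in bond order, C5-H2 stands at 34% of its change in bond order and Si2-H2 stands at 38% of its change in bond order. At the transition state, C5-H2 is less advanced than C5-Si2, and at the transition state, Si2-H2 is less advanced than C5-Si2. Where between the two ends does this structure lie? On average the three forming and breaking bonds stand at 42% of their change in bond order at the transition state, and this is a central transition state. Along the path the bonds change in one stage. Which way has charge moved by this point? Partner B has given up 0.08 e of charge at the transition state, and partner A has taken up 0.08 e of charge at the transition state.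

Energies come next, and here the level is ωB97M-V/def2-TZVP//B3LYP-D3(BJ)/def2-SVP in the gas phase, energies are told in electronic energy and a barrier is measured from the separated molecules, save where something else is named. What does the bending cost, and what does the contact between the partners return? The 3.2 kcal/mol of electronic energy to distort partner A, the 10.3 kcal/mol of electronic energy to distort partner B and the electronic interaction energy of -8.6 kcal/mol between them add up to the barrier of 4.9 kcal/mol in electronic energy above the separated molecules at B3LYP-D3(BJ)/def2-SVP in the gas phase.

How high is the barrier? The calculation arrives at a barrier that comes to 7.9 kcal/mol above the separated molecules, in electronic energy at ωB97M-V/def2-TZVP//B3LYP-D3(BJ)/def2-SVP in the gas phase. Where does the step end? Its end lies at a reaction energy of -63.4 kcal/mol between the separate, relaxed molecules of the two sides, in electronic energy at ωB97M-V/def2-TZVP//B3LYP-D3(BJ)/def2-SVP in the gas phase.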